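Look at the board with me: `N#Cc1cccc(-n2cc(COc3ccc(C[CH:7]=[CH2:2])cc3O)nn2)c1.Fc1ccc([C:3]#[N+:9][O-:8])cc1>>N#Cc1cccc(-n2cc(COc3ccc(C[C@H:7]4[CH2:2][C:3](c5ccc(F)cc5)=[N:9][O:8]4)cc3O)nn2)c1`. What sits on the reacting atoms? C7 is the inner carbon of the alkene, and it carries one hydrogen and a methylene group that links it to a benzene ring of the substrate. C2 is the terminal carbon of that alkene, a methylene end. On the other partner, C3 carries the fluorophenyl ring and is triply bonded to N9. N9 bears a positive formal charge, and its neighbour O8 bears a negative one.

The reaction is a cycloaddition of a nitrile oxide to a terminal alkene.

Now compare the two sides. What do you have to make? C2-C3 forms, and C7-O8 forms. C2-C7 becomes a single bond. C3-N9 is drawn triple in the reactant and double in the product. Read the product as a whole and you find a new five-membered ring, with one oxygen and one nitrogen side by side in it.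

That leaves you with open questions. How long are the new bonds at the saddle point? How large is the barrier? Where does the step finish in energy? The neural network potential OrbMol v2 yielded energies and geometries. The potential approximates ωB97M-V/def2-TZVPD. A small network taught on similar steps at the potential's target DFT level corrected both geometries and energies.

Take the lengths now. The optimised structure has lengths of 2.18 Å for C2-C3 and 2.28 Å for C7-O8 at the transition state. For comparison, the calculation shows C2-C3 at 1.50 Å in the path's last minimum and a C7-O8 distance of 1.45 Å in the path's last minimum.

Lengths are one measure, and bond orders are another. You need one definition here: the charges and the Wiberg bond orders are from GFN2-xTB. How far has each new bond come? The saddle point carries a bond order of 0.26 for C2-C3 in the transition state and a bond order of 0.19 for C7-O8. And what about the old bonds among the reacting atoms? In the same structure you find a bond order of 1.68 for C2-C7, a bond order of 2.08 for C3-N9 and a bond order of 1.37 for N9-O8.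

Which partner gives electrons? The substrate has given up electron density at the saddle point, and the fluorophenyl nitrile oxide has taken up electron density at the transition state.

Now for the energy.

The zero is the separated molecules, with gas-phase electronic energy.

So how high is the climb? The calculation returns a barrier of 3.4 kcal/mol. And where does the step finish? It closes with an energy change of -59.2 kcal/mol between the isolated, relaxed molecules of the two sides. The barrier rests on a single initial conformer.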